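Which groups sit on or next to the reacting atoms in `O=c1o[cH:5][cH:9][cH:8][cH:4]1.O=C/[CH:2]=[CH:1]/c1ccco1>>O=C[C@H:2]1[C@H:5]2OC(=O)[C@H:4]([CH:8]=[CH:9]2)[C@@H:1]1c1ccco1`?

As drawn, from left to right, this step is a Diels-Alder reaction of a 2-pyrone with an alkene.

In `O=c1[cH:4][cH:8][cH:9][cH:5]o1` the six-membered ring holds five carbons and one oxygen. C5 is bonded directly to the ring oxygen, and C4 is bonded directly to the ring's carbonyl carbon. C9 and C8 lie between them, C9 beside C5 and C8 beside C4, and each of these four carbons carries one hydrogen. In `O=C/[CH:2]=[CH:1]/c1ccco1`, C1 and C2 are the two carbons of the double bond, each with one hydrogen. C1 carries a furan ring, attached through the furan carbon beside its oxygen. C2 carries the aldehyde group. The furan ring and the aldehyde group stand trans across C1-C2.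

Which atoms become bonded? Two bonds form. C4-C1 joins the carbon beside the ring carbonyl to the carbon bearing the furan ring. C5-C2 joins the carbon beside the ring oxygen to the carbon bearing the aldehyde group.

What becomes of the double bonds? Written with localised bonds, the pyrone ring has double bonds at C4-C8 and C9-C5, with C8-C9 single between them. C4-C8 and C9-C5 each drop to a single bond, C8-C9 rises to a double bond, and C1-C2 drops to a single bond.

What is new in `O=C[C@@H:2]1[C@@H:1](c2ccco2)[C@H:4]2[CH:8]=[CH:9][C@@H:5]1OC2=O`? A new six-membered carbon ring runs through C1, C2, C5, C9, C8 and C4, and the ester unit bridges C4 and C5. C4 now bears C1, and C5 now bears C2. C1 keeps the furan ring beside its new bond, and C2 keeps the aldehyde group beside its own.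

Gas phase, electronic energies, barriers from the separated molecules; the geometries come from B3LYP-D3(BJ)/def2-SVP.

From M06-2X/def2-TZVP to ωB97M-V/def2-TZVP this step's barrier goes from 20.8 kcal/mol to 20.2 kcal/mol: by -0.6 kcal/mol. The 180 steps of its class computed alike show +0.1 kcal/mol in the median for that change, eight of ten between -0.3 kcal/mol and +0.4 kcal/mol: this step lies under the lower end of that span. The class's median move is small, +0.1 kcal/mol, so it is the allowance that counts; the barrier at ωB97M-V/def2-TZVP of a next step computed alike is estimated by its barrier at M06-2X/def2-TZVP with the class's median added, give or take 0.4 kcal/mol: the sum lay that near in eight of ten or more of the steps counted. 0.6 kcal/mol is this step's miss with nothing added, 0.7 kcal/mol its miss with the median added (20.8 kcal/mol gives 20.9 kcal/mol, against 20.2 kcal/mol at ωB97M-V/def2-TZVP); the second is outside the allowance; here the barrier at M06-2X/def2-TZVP taken as it is lies nearer than the sum. This step is itself among the 180 steps counted.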